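Shown the reaction `c1sc(-c2nc3n(c2N([C:4](=[O:5])[O:2][C:6](C)(C)[CH3:1])[C@H](C)c2ccccc2)cc(cc3)C)cc1>>c1([C@H](N(c2c(-c3sccc3)nc3ccc(cn23)C)[C:4]([OH:5])=[O:2])C)ccccc1.C[C:6](=[CH2:1])C`, the forecaster thought at once of the tertiary centre C6. Read left to right, the step is a loss of isobutene from a tert-butyl carbamate. In the reactant, C4 is double-bonded to O5 and single-bonded to O2, and O2 carries the tert-butyl group through C6. One methyl carbon of that group is C1, which bears H1. Between the drawn sides O5-H1 forms, while O2-C6 and C1-H1 break.

The forecaster reasoned that C6 would stabilise positive charge very well. It expected O2-C6 to stretch far ahead of the proton transfer. The forecaster pictured a saddle point resembling a tight ion pair of a tert-butyl cation and a carbamate anion, and it expected O2-C6 to be very long there. The forecaster expected C1-H1 to be only moderately stretched, and it thought the proton transfer would be early.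

For the barrier, the forecaster argued that nitrogen donation should make O5 more basic and so help it pull the proton. The forecaster judged that the nitrogen lone pair would be partly shared with the ring, and that this would take back some of that help. The forecaster reasoned that in the gas phase nothing would stabilise the charge separation, and it thought this would weigh on the barrier. The forecaster judged the entropy change small, and it expected the free energy barrier to lie slightly below the electronic one.

Turning to the calculation, counting starts at the minimum at the start of the path, in gas-phase free energy (Grimme's treatment of low modes, 1 atm and 298 K). Both energies and geometries stem from a neural network potential, OrbMol v2. The potential aims to copy ωB97M-V with def2-TZVPD. A small network taught on like steps at the potential's target DFT level adjusted the electronic energies and left the geometries unchanged.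

The structures come before the energies. The reactant has O2-C6 measuring 1.47 Å at the path's start and a C1-H1 distance of 1.09 Å at the path's reactant end. The transition state has an O2-C6 separation of 2.17 Å. The forecast of 2.45 Å for O2-C6 was 0.28 Å too long. For the carbon-hydrogen bond on the methyl group, the saddle point shows C1-H1 measuring 1.25 Å in the transition state. The guess of 1.30 Å for C1-H1 proved 0.05 Å too long. The receiving oxygen appears with O5-H1 at 1.40 Å at the transition state, and the product has an O5-H1 length of 0.98 Å at the product end of the path.

Wiberg bond orders come from GFN2-xTB. The three bonds that form or break stand at O2-C6 with a bond order of 0.22 at the saddle point, C1-H1 with a bond order of 0.55 and O5-H1 with a bond order of 0.28. In the products C4-O2 and C6-C1 are drawn as double bonds and C4-O5 as a single bond. The same saddle point has C4-O5 with a bond order of 1.35 at the saddle point, C4-O2 with a bond order of 1.42 and C6-C1 with a bond order of 1.36.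

The energies remain. The step as a whole has an energy change of 6.6 kcal/mol between the minima at either end, with the products together as one complex. The saddle point gives the step a barrier of 35.5 kcal/mol. The blind forecast of 35.0 kcal/mol for the barrier proved 0.5 kcal/mol too low. A single starting conformer underlies the barrier. Thermal terms come from the potential without the correction.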